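`CCC[C@@H:9]1[CH2:3][O:5][C:6]1=O`

The bonds to look at are C9-C3, O5-C6, C9-C6 and C3-O5, all four of them in this reaction: `CCC[C@@H:9]1[CH2:3][O:5][C:6]1=O>>CCC[CH:9]=[C:6]=O.[CH2:3]=[O:5]`. The step drawn here, read from left to right, is a [2+2] cycloreversion of a beta-lactone to a ketene and a carbonyl compound.

The starting material is one molecule, `CCC[C@@H:9]1[CH2:3][O:5][C:6]1=O`, and its core is a four-membered ring made of C9, C3, O5 and C6. Walking round the ring, C9 is joined to C3, C3 to the ring oxygen O5, O5 to the carbonyl carbon C6, and C6 back to C9. Besides the ring oxygen, C6 carries a carbonyl oxygen outside the ring, which makes this carbon the carbon of a cyclic ester. C3 is a plain methylene with two hydrogens. C9 carries one hydrogen and a straight propyl chain, and it is the one stereocentre of the molecule, drawn with a defined configuration.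

Two bonds of the ring break: C9-C3 and O5-C6. They stand opposite each other in the ring, so the molecule comes apart into two fragments, and each fragment keeps one of the two remaining ring bonds. Those two are the bonds that change order: C9-C6 rises to a double bond, and C3-O5 rises to a double bond. As drawn, no bond to hydrogen changes, and the propyl chain stays on C9. One product, `CCC[CH:9]=[C:6]=O`, is the ketene: C6 now bears two double bonds, one to C9 and one to its carbonyl oxygen, and C9 is a stereocentre no longer. The other product, `[CH2:3]=[O:5]`, is the carbonyl compound, in which C3 with its two hydrogens is double bonded to O5.

In this class one molecule passes through the saddle point; level, geometries and harmonic frequencies: B3LYP-D3(BJ)/def2-SVP, gas phase; both barriers count from the reactant at its lowest located minimum. Added here is the change in zero-point energy, the energy that a molecule's vibrations keep even at absolute zero. 56.9 kcal/mol in electronic energy, 53.4 kcal/mol with zero-point energy: a correction of -3.5 kcal/mol. 166 reactions of the class are counted: their median correction is -3.0 kcal/mol, and four of five run from -3.5 kcal/mol to -2.6 kcal/mol. For a further reaction of the class: its electronic barrier less 3.0 kcal/mol, margin 0.5 kcal/mol: enough in at least four of five counted reactions. For this reaction the median correction gives 53.9 kcal/mol, the computed barrier 53.4 kcal/mol: a gap of 0.5 kcal/mol, inside the margin.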